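A: The drawing shows the groups: `C[C:4]([O:7][C@H:6](c1ccc(Br)cc1)[CH:1]=[CH2:2])=[NH:5]>>C[C:4](=[O:7])[NH:5][CH2:2]/[CH:1]=[CH:6]/c1ccc(Br)cc1`. C6 carries a bromophenyl ring and the vinyl carbons C1 and C2, and O7 links it to C4. C4 carries a methyl group and N5, a nitrogen with one hydrogen. C2 is a bare methylene end.

B: What kind of step is this?

A: As drawn, from left to right, this step is a [3,3]-sigmatropic rearrangement of an allylic imidate to an amide (the Overman type).

B: Which bonds change?

A: N5-C2 forms and O7-C6 breaks. C4-O7 rises to a double bond and N5-C4 drops to a single bond. C6-C1 rises to a double bond and C1-C2 drops to a single bond. The reacting atoms form a ring of six atoms at the transition state, a chair.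

B: What would one look for from the structures alone?

A: The forecaster reasoned that the bromophenyl group would spread the cationic and radical character building at C6. The forecaster expected N5 to reach the open carbon C2 readily. It argued that both effects would ease the step. The forecaster thought the carbon-oxygen bond would still need heavy loosening ahead of the new carbon-nitrogen bond.

B: And the energy of the whole step?

A: The forecaster expected energy to be released because a strong carbon-oxygen double bond would replace a weak single bond. It also expected conjugation of the new double bond with the ring to add to that.

B: Then what are the terms of the count?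

A: The setting, unless another is named: electronic energy, ωB97M-V/def2-TZVP//B3LYP-D3(BJ)/def2-SVP, the gas phase, with a barrier measured from the reactant at its lowest located minimum.

B: How high is the barrier?

A: The calculation gives a barrier of 39.7 kcal/mol at ωB97M-V/def2-TZVP//B3LYP-D3(BJ)/def2-SVP in the gas phase, in electronic energy, above the reactant at its lowest located minimum. The blind forecast of 26.0 kcal/mol for the barrier in electronic energy above the reactant at its lowest located minimum at ωB97M-V/def2-TZVP//B3LYP-D3(BJ)/def2-SVP in the gas phase turned out 13.7 kcal/mol too low.

B: From where else can the count start?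

A: The path's own end serves, with a barrier of 31.5 kcal/mol at ωB97M-V/def2-TZVP//B3LYP-D3(BJ)/def2-SVP in the gas phase, in electronic energy, above the minimum at the reactant end of the path.

B: And other levels on the same geometries?

A: The barrier in electronic energy above the reactant at its lowest located minimum in the gas phase, always with the saddle point and the minima on both sides as optimised at B3LYP-D3(BJ)/def2-SVP, comes to 33.8 kcal/mol at B3LYP-D3(BJ)/def2-SVP, 33.7 kcal/mol at B3LYP/6-31G(d), 37.6 kcal/mol at PBE0-D3(BJ)/def2-SVP, 35.6 kcal/mol at PBE0-D3(BJ)/def2-TZVP and 39.7 kcal/mol at ωB97M-V/def2-TZVP.

B: How far does each shift it from the geometry's own level?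

A: Set against B3LYP-D3(BJ)/def2-SVP, B3LYP/6-31G(d)//B3LYP-D3(BJ)/def2-SVP moves the barrier, counted from the reactant at its lowest located minimum, by 0.1 kcal/mol: the two values count as about the same; both barriers are in electronic energy in the gas phase. Next, set against B3LYP-D3(BJ)/def2-SVP, PBE0-D3(BJ)/def2-SVP//B3LYP-D3(BJ)/def2-SVP raises the barrier, counted from the reactant at its lowest located minimum, by 3.8 kcal/mol; both barriers are in electronic energy in the gas phase. Then set against B3LYP-D3(BJ)/def2-SVP, PBE0-D3(BJ)/def2-TZVP//B3LYP-D3(BJ)/def2-SVP raises the barrier, counted from the reactant at its lowest located minimum, by 1.8 kcal/mol; both barriers are in electronic energy in the gas phase.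

B: Where does the step lead?

A: The step has a reaction energy of -18.0 kcal/mol at ωB97M-V/def2-TZVP//B3LYP-D3(BJ)/def2-SVP in the gas phase, in electronic energy, between the reactant and the product, each at its lowest located minimum. The blind forecast of -19.0 kcal/mol for the reaction energy in electronic energy between the reactant and the product, each at its lowest located minimum at ωB97M-V/def2-TZVP//B3LYP-D3(BJ)/def2-SVP in the gas phase turned out 1.0 kcal/mol too low, which counts as a hit. The path has a reaction energy of -26.1 kcal/mol at ωB97M-V/def2-TZVP//B3LYP-D3(BJ)/def2-SVP in the gas phase, in electronic energy, between the minima at the two ends of the path. The path shows a reaction energy of -30.4 kcal/mol at B3LYP-D3(BJ)/def2-SVP in the gas phase, in electronic energy, between the minima at the two ends of the path.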